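`CC[B:5](CC)[CH2:4]/[CH:3]=[CH:7]/c1ccoc1`

The one position that varies in this series is the group on C7, and twelve groups are tried there: 3-furyl, methoxymethyl, cyano, methyl, 2-furyl, methoxy, cyanomethyl, trifluoromethoxy, chloro, trifluoromethyl, oxazol-2-yl and cyclopropyl. The 3-furyl member shows what all twelve share: `CC[B:5](CC)[CH2:4]/[CH:3]=[CH:7]/c1ccoc1>>CC[B:5](CC)[C@@H:7](c1ccoc1)[CH:3]=[CH2:4]`. In each reactant, B5 carries two ethyl groups and is bonded to C4, and a double bond joins C3 and C7. B5-C7 forms and B5-C4 breaks, and the boron moves from one end of the three-carbon chain to the other. C3-C7 drops to a single bond, and C4-C3 rises to a double bond. In each product, C7 holds both B5 and the varied group.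

The variation therefore stands directly on the carbon that takes up the boron. The methoxy and trifluoromethoxy groups bind to C7 through oxygen, and the chloro group binds through chlorine. The other nine bind through carbon. The methyl, methoxymethyl, cyanomethyl and trifluoromethyl groups are open chains or single carbons, and the cyano group binds through its own carbon. The 3-furyl, 2-furyl and oxazol-2-yl groups are five-membered rings, and the cyclopropyl group is a three-membered ring. In the 2-furyl group the ring oxygen neighbours the attached carbon, in the oxazol-2-yl group a ring oxygen and a ring nitrogen both do, and in the 3-furyl group the attached carbon has two ring carbons as neighbours.

How high is the barrier for each group? For these comparisons, unless something else is named, an energy here is an electronic energy at ωB97M-V/def2-TZVP on geometries from B3LYP-D3(BJ)/def2-SVP in the gas phase and a barrier is counted from the reactant at its lowest located minimum. A ring and an open chain stand side by side in the calculation: the barrier in electronic energy above the reactant at its lowest located minimum at ωB97M-V/def2-TZVP//B3LYP-D3(BJ)/def2-SVP in the gas phase for the methoxymethyl member, 11.2 kcal/mol, is lower than that for the 3-furyl member, 13.0 kcal/mol. For two further carbon-bound groups, the barrier in electronic energy above the reactant at its lowest located minimum at ωB97M-V/def2-TZVP//B3LYP-D3(BJ)/def2-SVP in the gas phase for the methyl member, 11.8 kcal/mol, is lower than that for the cyano member, 13.3 kcal/mol. With a chain beside an oxygen-bound group, the barrier in electronic energy above the reactant at its lowest located minimum at ωB97M-V/def2-TZVP//B3LYP-D3(BJ)/def2-SVP in the gas phase for the cyanomethyl member, 12.5 kcal/mol, and that for the trifluoromethoxy member, 12.7 kcal/mol, are about the same. For two of the groups that carry halogen atoms, the barrier in electronic energy above the reactant at its lowest located minimum at ωB97M-V/def2-TZVP//B3LYP-D3(BJ)/def2-SVP in the gas phase for the trifluoromethyl member, 12.1 kcal/mol, is lower than that for the chloro member, 13.2 kcal/mol. Two ring groups form the next pair: the barrier in electronic energy above the reactant at its lowest located minimum at ωB97M-V/def2-TZVP//B3LYP-D3(BJ)/def2-SVP in the gas phase for the oxazol-2-yl member, 11.3 kcal/mol, and that for the cyclopropyl member, 12.2 kcal/mol, are about the same. One ring group remains, with a barrier of 12.2 kcal/mol in electronic energy above the reactant at its lowest located minimum at ωB97M-V/def2-TZVP//B3LYP-D3(BJ)/def2-SVP in the gas phase for the 2-furyl member. The highest barrier in electronic energy above the reactant at its lowest located minimum at ωB97M-V/def2-TZVP//B3LYP-D3(BJ)/def2-SVP in the gas phase in the series is 15.7 kcal/mol, for the methoxy member. The calculation gives a range of 4.5 kcal/mol between the lowest and the highest value of the barrier in electronic energy above the reactant at its lowest located minimum at ωB97M-V/def2-TZVP//B3LYP-D3(BJ)/def2-SVP in the gas phase in the series.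

Where on the path do the members stand, and what has become of the two boron-carbon bonds at the saddle point? By bond order is meant the Wiberg bond order in the IAO basis, by charge the IAO charge, at B3LYP-D3(BJ)/def2-SVP. B5-C7 at the transition state of the methoxy member, 1.74 Å, is shorter than B5-C4, 1.96 Å, and the transition state of the methoxy member is late. B5-C4 at the transition state of the trifluoromethyl member, 1.77 Å, is shorter than B5-C7, 1.91 Å. B5-C7 is further along than B5-C4 at the transition state of the trifluoromethyl member, and the transition state of the trifluoromethyl member is central. B5-C7 at the transition state of the cyanomethyl member, 1.81 Å, and B5-C4, 1.82 Å, are about the same. Among the ring groups, the transition state of the oxazol-2-yl member is late, and the transition state of the 2-furyl member is late.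

The next quantity is the charge on C7, one value for each member. With oxygen bonded to that carbon, the calculation has C7 with a charge of 0.01 e at the transition state of the methoxy member and C7 with a charge of 0.00 e at the transition state of the trifluoromethoxy member. The three groups with a ring oxygen show C7 with a charge of -0.19 e at the transition state of the 3-furyl member, C7 with a charge of -0.20 e at the transition state of the 2-furyl member and C7 with a charge of -0.22 e at the transition state of the oxazol-2-yl member. The chain groups show C7 with a charge of -0.17 e at the transition state of the methyl member, C7 with a charge of -0.19 e at the transition state of the methoxymethyl member and C7 with a charge of -0.16 e at the transition state of the cyanomethyl member. Two further groups come with C7 with a charge of -0.21 e at the transition state of the cyano member and C7 with a charge of -0.22 e at the transition state of the trifluoromethyl member. The two groups still open are represented by C7 with a charge of -0.18 e at the transition state of the chloro member and C7 with a charge of -0.18 e at the transition state of the cyclopropyl member. Does the charge on C7 at the transition state go along with the barrier here? Among the twelve members, in seventeen of the nineteen pairs that differ in both, the lower barrier in electronic energy above the reactant at its lowest located minimum at ωB97M-V/def2-TZVP//B3LYP-D3(BJ)/def2-SVP in the gas phase goes with the more negative charge on C7 at the transition state, in the other two with the more positive; in nine further pairs the barrier differs though that charge does not.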